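`C1CC1[C:4]#[N+:8][O-:3].O=C/[CH:7]=[CH:6]/C(F)(F)F`

Two bonds have to be made here: C4-C7 forms and O3-C6 forms. Nothing in the drawn structures has to come apart completely. The partners are the nitrile oxide `C1CC1[C:4]#[N+:8][O-:3]`, which carries a cyclopropyl group on C4, and the enal `O=C/[CH:7]=[CH:6]/C(F)(F)F`, with the aldehyde group on C7 and the trifluoromethyl group on C6. Within the nitrile oxide, C4-N8 drops to a double bond. Within the enal, C7-C6 drops to a single bond. The product `O=C[C@H:7]1[C:4](C2CC2)=[N:8][O:3][C@@H:6]1C(F)(F)F` keeps the aldehyde on C7 and the trifluoromethyl group on C6, now as neighbours on a new heterocycle.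

At the saddle point the reacting atoms form a ring of five atoms, and the aldehyde carbonyl group is s-trans to the reacting C7-C6 double bond. All structures, the saddle point and the minima on both sides, were optimised at B3LYP-D3(BJ)/def2-SVP in the gas phase; each other level is a single point on those structures.

What does a bench chemist want to know from this? How high is the barrier at the level of the geometries? What does each of the other levels make of the same saddle point? How many kilocalories lie between one answer and another?

A word on conventions is needed at this point: unless something else is named, an energy here is an electronic energy at B3LYP-D3(BJ)/def2-SVP in the gas phase, and a barrier is counted from the separated molecules. For the climb to the saddle point the calculation finds a barrier of 2.6 kcal/mol in electronic energy above the separated molecules at B3LYP-D3(BJ)/def2-SVP in the gas phase. Keeping the basis set, the next entry is a barrier of 2.4 kcal/mol in electronic energy above the separated molecules at PBE0-D3(BJ)/def2-SVP//B3LYP-D3(BJ)/def2-SVP in the gas phase. With the other basis set comes a barrier of 5.4 kcal/mol in electronic energy above the separated molecules at PBE0-D3(BJ)/def2-TZVP//B3LYP-D3(BJ)/def2-SVP in the gas phase. Then there is a barrier of 9.5 kcal/mol in electronic energy above the separated molecules at M06-2X/def2-TZVP//B3LYP-D3(BJ)/def2-SVP in the gas phase. The remaining single point yields a barrier of 6.6 kcal/mol in electronic energy above the separated molecules at ωB97M-V/def2-TZVP//B3LYP-D3(BJ)/def2-SVP in the gas phase.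

Now the shifts against the level of the geometries, in that same sequence. To begin, going from B3LYP-D3(BJ)/def2-SVP to PBE0-D3(BJ)/def2-SVP//B3LYP-D3(BJ)/def2-SVP, in electronic energy in the gas phase, moves the barrier, counted from the separated molecules, by 0.2 kcal/mol, which counts as about the same. Next, going from B3LYP-D3(BJ)/def2-SVP to PBE0-D3(BJ)/def2-TZVP//B3LYP-D3(BJ)/def2-SVP, in electronic energy in the gas phase, raises the barrier, counted from the separated molecules, by 2.8 kcal/mol. Further, going from B3LYP-D3(BJ)/def2-SVP to M06-2X/def2-TZVP//B3LYP-D3(BJ)/def2-SVP, in electronic energy in the gas phase, raises the barrier, counted from the separated molecules, by 6.9 kcal/mol. Finally, going from B3LYP-D3(BJ)/def2-SVP to ωB97M-V/def2-TZVP//B3LYP-D3(BJ)/def2-SVP, in electronic energy in the gas phase, raises the barrier, counted from the separated molecules, by 4.0 kcal/mol.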